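The reaction drawn is `CC[C:7](CC(=O)C(F)(F)F)([CH2:2]C)[S@@:1](C)=[O:4]>>CC/[C:7](CC(=O)C(F)(F)F)=[CH:2]/C.C[S:1][OH:4]`, and on its left side C7 carries four groups: S1 of the sulfoxide, an ethyl group attached through C2, a second ethyl group, and a methylene group bonded to the carbonyl carbon of a trifluoromethyl ketone. Besides C7, S1 bears a methyl group and O4, and it is drawn as a stereocentre. C2 bears a methyl group and two hydrogens, one of which is the named H2. The step drawn here, read from left to right, is a sulfoxide syn elimination. The reactant `CC[C:7]([CH2:2]C)(CC(=O)C(F)(F)F)[S@@:1](C)=[O:4]` gives two separate molecules on the right side. One is the alkene `C/[CH:2]=[C:7](/CC)CC(=O)C(F)(F)F`, still a trifluoromethyl ketone, now with a carbon-carbon double bond between C7 and C2. The other is methanesulfenic acid `C[S:1][OH:4]`, in which S1 bears the methyl group and O4, and O4 bears the former H2. Two bonds are gone on the product side and one is new. C7-S1 breaks, which parts the sulfur-containing fragment from the carbon skeleton. H2 passes from C2 to O4: H2-C2 breaks and H2-O4 forms. C2-C7 rises to a double bond. The sulfur-oxygen bond, drawn double in the sulfoxide, is drawn single in the acid. In the alkene, C7 carries the ethyl group and the methylene group of the ketone chain, while C2 carries the methyl group and one hydrogen. The double bond has a defined configuration as drawn, with the ethyl group on C7 and the methyl group on C2 on opposite sides. The two levels differ in how the energy is computed, not in the structures: the geometries are those of B3LYP-D3(BJ)/def2-SVP; by reaction energy is meant the difference between the separate, relaxed molecules of the two sides; the energies are electronic, in the gas phase. The reaction energy of this step is 12.1 kcal/mol at B3LYP-D3(BJ)/def2-SVP, 16.8 kcal/mol at ωB97M-V/def2-TZVP; the shift is +4.7 kcal/mol. For this class (121 counted steps), the median shift is +6.0 kcal/mol, with eight of ten between +4.6 kcal/mol and +7.3 kcal/mol; among those counted, this step lies inside that span. For a further step of this class, add 6.0 kcal/mol to its reaction energy at B3LYP-D3(BJ)/def2-SVP to estimate the one at ωB97M-V/def2-TZVP, usually to within 1.4 kcal/mol, as far as that span reaches from the median; the margin tells how well the one level can stand in for the other in this class, not how accurate either is. Applied to this step, the rule turns 12.1 kcal/mol into 18.1 kcal/mol (plus 6.0 kcal/mol); the calculation at ωB97M-V/def2-TZVP has 16.8 kcal/mol; the two values lie 1.3 kcal/mol apart, inside the margin; if the 6.0 kcal/mol is left out, the gap comes to 4.7 kcal/mol.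

How often such an estimate holds was counted on some computed cases of the class; for further cases it may hold less often.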